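The groups on and next to the reacting atoms can be read straight off the drawing: `CO[C:5]1=[C:1](c2ccccn2)[C@H:3]2CC[C@@H:4]1[C:7]2=[O:2]>>CO[C:5]1=[CH:4]CC[CH:3]=[C:1]1c1ccccn1.[C-:7]#[O+:2]`. The step drawn here, read from left to right, is a cheletropic loss of carbon monoxide from a cyclic ketone to a diene.

C7 is the ketone carbon, double-bonded to O2, and its only other neighbours are C3 and C4. Each of C3 and C4 carries one hydrogen and one methylene group, and the two methylene groups are bonded to each other. C3 is also bonded to C1, and C4 to C5, while C1 and C5 share a double bond. C1 carries a pyridine ring, attached through the ring carbon beside its nitrogen. C5 carries a methoxy group. The ketone on the left is therefore bicyclic, with C3 and C4 as bridgeheads linked by three bridges: C7 alone, the pair C1 and C5, and the two methylene carbons. Both bridgeheads are drawn as stereocentres.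

The right side holds two molecules. One is carbon monoxide, built from C7 and O2, with a formal negative charge on C7 and a formal positive charge on O2. The other is the diene, a six-membered ring of C1, C3, the two methylene carbons, C4 and C5. Two bonds break, C3-C7 and C4-C7. No pair of atoms that stands unbonded on the left is bonded on the right. C3-C1 rises to a double bond, and so does C5-C4. C1-C5 drops to a single bond, between those two double bonds. C7-O2 rises to a triple bond. Neither C3 nor C4 is a stereocentre in the diene.

One set of geometries, optimised at B3LYP-D3(BJ)/def2-SVP, serves both levels; by reaction energy is meant the difference between the separate, relaxed molecules of the two sides; all energies are electronic energies in the gas phase. This step's reaction energy reads 13.4 kcal/mol at B3LYP-D3(BJ)/def2-SVP and 9.0 kcal/mol at ωB97M-V/def2-TZVP; that is a shift of -4.4 kcal/mol. For this class (454 counted steps), the median shift is -4.6 kcal/mol, with eight of ten between -6.5 kcal/mol and -3.4 kcal/mol; this step, one of those counted, lies inside that span. As to a further step of the class, the class's rule gives its reaction energy at ωB97M-V/def2-TZVP as the one at B3LYP-D3(BJ)/def2-SVP less 4.6 kcal/mol, allowing 1.9 kcal/mol (how far the span above reaches from its median); what the margin covers is the shift's spread among the counted steps, not the error of either level. For this step the rule yields 13.4 kcal/mol less 4.6 kcal/mol, that is 8.8 kcal/mol; at ωB97M-V/def2-TZVP the calculation gives 9.0 kcal/mol; 0.2 kcal/mol apart, inside the margin.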